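Groups at the reacting atoms: the left side pairs methanol, `[CH3:5][OH:4]`, whose C5 bears O4 and three hydrogens, one of them H5, and whose O4 bears H4, with the imine `C/[N:1]=[CH:6]/c1ccc(Cl)cc1`, whose N1 bears a methyl group and no hydrogen, and whose C6 bears one hydrogen and a phenyl ring with chlorine para to C6. The whole step as drawn: `[CH3:5][OH:4].C/[N:1]=[CH:6]/c1ccc(Cl)cc1>>[CH2:5]=[O:4].C[NH:1][CH2:6]c1ccc(Cl)cc1`. As drawn, from left to right, this step is an uncatalysed transfer of two hydrogens from an alcohol to an imine. On the right stand formaldehyde, `[CH2:5]=[O:4]`, and the secondary amine `C[NH:1][CH2:6]c1ccc(Cl)cc1`. H5 passes from C5 to C6: H5-C5 breaks and H5-C6 is a new bond. H4 passes from O4 to N1: O4-H4 breaks and H4-N1 is a new bond. C5-O4 rises to a double bond, and C6-N1 drops to a single bond. In formaldehyde, C5 carries two hydrogens and O4 carries none. In the amine, N1 carries the methyl group, C6 and the former H4, while C6 carries N1, the aryl ring and two hydrogens, the former H5 among them. The energies are electronic, in the gas phase; a reaction energy is the difference between the separate, relaxed molecules of the two sides; one set of geometries, optimised at B3LYP-D3(BJ)/def2-SVP, serves both levels. This step's reaction energy reads 3.0 kcal/mol at B3LYP-D3(BJ)/def2-SVP and 3.2 kcal/mol at ωB97M-V/def2-TZVP; that is a shift of +0.2 kcal/mol. Over 168 counted steps of this class, the median shift is +1.7 kcal/mol and eight of ten fall between +0.2 kcal/mol and +2.8 kcal/mol; this step, one of those counted, lies at the lower end of that span. On a further step of the class, the class's rule gives that step's reaction energy at ωB97M-V/def2-TZVP as the one at B3LYP-D3(BJ)/def2-SVP plus 1.7 kcal/mol; 1.5 kcal/mol is the margin (how far that span reaches from its median); such a margin covers the move from one level to the other and says nothing of the error left at the second. Worked on this step, 3.0 kcal/mol plus 1.7 kcal/mol makes 4.7 kcal/mol; at ωB97M-V/def2-TZVP the calculation gives 3.2 kcal/mol; the two values lie 1.5 kcal/mol apart, inside the margin.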